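In the step drawn as `C[C:6](=O)[NH:5]/[CH:9]=[C:8](/C)N>>[H]/[N:5]=[CH:9]\[C:8](C)(N)[C:6](C)=O`, an acetyl group and one hydrogen sit on N5, and the third bond of N5 runs to C9. The steps of its class are taken from two public data sets and computed anew: those in which the same pattern of bonds between the same elements forms, breaks and changes in order.

The reactant is an enamide: its amide nitrogen N5 stands on one end of the carbon-carbon double bond C8-C9. C9 carries one hydrogen besides N5. The other end of the double bond, C8, bears a methyl group and an amino group, so the alkene has three substituents other than hydrogen. The acyl carbon C6 bears the carbonyl oxygen and a methyl group in addition to its bond to N5. Both species are neutral, and neither contains a ring as drawn.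

Between the two sides, C6 changes its partner: N5-C6 breaks and C6-C8 forms. The acetyl group passes from nitrogen to carbon, across the chain of N5, C9 and C8. N5-C9 rises to a double bond and C8-C9 drops to a single bond. At the saddle point the reacting atoms N5, C6, C8 and C9 form a ring of four atoms. The carbon-oxygen double bond at C6 and the bond from C8 to the amino group stand on both sides as drawn, and the hydrogens on N5 and C9 stay on those atoms.

The product is an imine joined to a ketone: N5 now has its double bond to C9, and C8 is a saturated carbon without hydrogen, bearing the acetyl group beside its methyl and amino groups and C9.

Both barriers are electronic energies in the gas phase, counted from the minimum at the reactant end of the path, on geometries from B3LYP-D3(BJ)/def2-SVP. The barrier of this step: 71.5 kcal/mol at B3LYP/def2-SVP; 69.5 kcal/mol at B3LYP-D3(BJ)/def2-SVP; the move, -2.0 kcal/mol. The 196 steps of its class computed alike show -0.1 kcal/mol in the median for that change, eight of ten between -1.3 kcal/mol and +0.7 kcal/mol: this step lies under the lower end of that span. Between B3LYP/def2-SVP and B3LYP-D3(BJ)/def2-SVP the class's median move is small, -0.1 kcal/mol: on a next step of this class computed alike it is the allowance that counts: 1.2 kcal/mol around the barrier at B3LYP/def2-SVP with the median added, as in eight of ten or more of these steps. For this step the sum is 71.4 kcal/mol and the barrier at B3LYP-D3(BJ)/def2-SVP 69.5 kcal/mol: 1.9 kcal/mol apart, outside the allowance; with nothing added the two barriers lie 2.0 kcal/mol apart; this step is one of the 196 steps counted.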